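Question: when `Brc1ccco1` and `N#C/C=C/C#N` combine to a bridged adduct in two different spatial arrangements, how high is the barrier of each path, and what sets the two transition states apart?

Start from the structures as drawn. The first molecule, `Br[c:3]1o[cH:1][cH:6][cH:2]1`, is a ring of five atoms, one of them oxygen. C3 and C1 are the two carbons next to that oxygen. C3 carries the bromine, C1 carries a hydrogen, and C2 and C6 lie between them on the side away from the oxygen. The second molecule, `N#C/[CH:8]=[CH:7]/C#N`, is an alkene whose two carbons, C8 and C7, each bear one hydrogen and one cyano group, with the cyano groups on opposite sides of the double bond.

The whole change reads `Br[c:3]1o[cH:1][cH:6][cH:2]1.N#C/[CH:8]=[CH:7]/C#N>>N#C[C@H:8]1[C@:3]2(Br)O[C@@H:1]([CH:6]=[CH:2]2)[C@@H:7]1C#N` for path 1. In both paths the new bonds are C3-C8 and C1-C7, and both of them form. C2-C6 rises to a double bond. C8-C7 drops to a single bond, and so do C3-C2 and C6-C1. The reacting atoms make a ring of six atoms at the transition state of either path. The fork lies in the product alone: path 1 ends at `N#C[C@H]1[C@@H]2C=C[C@@](Br)(O2)[C@@H]1C#N` and path 2 at `N#C[C@@H]1[C@@H](C#N)[C@]2(Br)C=C[C@H]1O2`, which have the same connections and differ in the configuration at the new stereocentres.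

What would one say from the structures alone? The forecaster reasoned that the trans alkene must put one cyano group on each side of the new bicycle in either path. It reasoned that the two paths would differ only in which cyano group goes to which side. The forecaster thought that the contacts of a cyano group with the five-membered ring would be partly helpful and partly repulsive, and that these small effects should largely cancel between the paths. The bromine was expected to meet the substituent on C8 about equally in both arrangements.

For the energies, barriers are counted from the separated molecules; unless something else is named they are given in electronic energy, in the gas phase, at ωB97M-V/def2-TZVP//B3LYP-D3(BJ)/def2-SVP. On the two barriers, the blind forecast that the two barriers would come out about the same holds: the barrier in electronic energy above the separated molecules at ωB97M-V/def2-TZVP//B3LYP-D3(BJ)/def2-SVP in the gas phase on path 1, 15.5 kcal/mol, and that on path 2, 16.4 kcal/mol, are about the same. Put as a gap, the barrier in electronic energy above the separated molecules at ωB97M-V/def2-TZVP//B3LYP-D3(BJ)/def2-SVP in the gas phase of path 2 and that of path 1 lie 0.9 kcal/mol apart, which counts as about the same. As to the choice between them, path 1 and path 2 lie too close to name a winner.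

Now the geometry of each saddle point, beginning with the two new bonds. For what follows, bond orders are Wiberg bond orders in the IAO basis and charges are IAO charges, at B3LYP-D3(BJ)/def2-SVP. In the optimised structure, C3-C8 at the transition state of path 1, 2.11 Å, and C1-C7, 2.09 Å, are about the same. On the progress of these bonds, at the transition state of path 1, C1-C7 and C3-C8 are about equally far along. Path 2 has another pair of distances: C1-C7 at the transition state of path 2, 2.03 Å, is shorter than C3-C8, 2.20 Å.

Setting the paths side by side, one bond at a time, gives the bond at the bromine-bearing carbon to begin with: C3-C8 at the transition state of path 1, 2.11 Å, is shorter than that bond at the transition state of path 2, 2.20 Å. For the bond at the hydrogen-bearing carbon, C1-C7 at the transition state of path 1, 2.09 Å, is longer than that bond at the transition state of path 2, 2.03 Å. On where the saddle points stand along the way, the transition state is central in both paths. The charges on the four bond-forming carbons come next, and the two paths are about the same in the charge on C3, the charge on C1, the charge on C8 and the charge on C7, all at the transition state.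

The product side remains. According to the calculation, the reaction energy in electronic energy between the separate, relaxed molecules of the two sides at ωB97M-V/def2-TZVP//B3LYP-D3(BJ)/def2-SVP in the gas phase on path 1, -16.1 kcal/mol, and that on path 2, -15.4 kcal/mol, are about the same. Finally the barriers at the level of the geometries themselves: the barrier in electronic energy above the separated molecules at B3LYP-D3(BJ)/def2-SVP in the gas phase on path 1, 13.6 kcal/mol, and that on path 2, 14.2 kcal/mol, are about the same.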